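`CC(=O)[N-:4]/[N+:5](C)=[N:8]/C.CC[C:3]#[C:7]C`

The bonds to make are N8-C3 and N4-C7, and the step that makes them is `CC(=O)[N-:4]/[N+:5](C)=[N:8]/C.CC[C:3]#[C:7]C>>CC[C:3]1=[C:7](C)[N:4](C(C)=O)[N:5](C)[N:8]1C`. The step drawn here, read from left to right, is a 1,3-dipolar cycloaddition of an azimine to an alkyne. The azimine, `C/[N:8]=[N+:5](\C)[N-:4]C(C)=O`, is an open chain of three nitrogens: N4, N5 and N8. N4 carries the formal negative charge and an acetyl group. N5, in the middle, carries the formal positive charge and a methyl group. N8 carries a methyl group and is drawn with a double bond to N5. The alkyne, `C[C:7]#[C:3]CC`, has a triple bond between C3 and C7, with an ethyl group on C3 and a methyl group on C7. The product, `CC[C:3]1=[C:7](C)[N:4](C(C)=O)[N:5](C)[N:8]1C`, is a five-membered ring of C3, C7, N4, N5 and N8. No bond of either reactant is gone on the product side. N8-N5 drops to a single bond, and C3-C7 drops to a double bond, the one double bond in the ring. The new N8-C3 bond joins the ethyl-bearing carbon to a methyl-bearing nitrogen, and the new N4-C7 bond joins the methyl-bearing carbon to the acetyl-bearing nitrogen. The formal charges on N4 and N5 are gone in the product, where all three nitrogens are drawn with three single bonds. A reaction energy is the difference between the separate, relaxed molecules of the two sides; electronic energies in the gas phase are used throughout; one set of geometries, optimised at B3LYP-D3(BJ)/def2-SVP, serves both levels. The reaction energy of this step is -60.7 kcal/mol at B3LYP-D3(BJ)/def2-SVP, -51.0 kcal/mol at B3LYP-D3(BJ)/def2-TZVP: the reaction energy shifts by +9.7 kcal/mol. For this class (413 counted steps), the shift has a median of +9.5 kcal/mol, eight of ten from +7.8 kcal/mol to +11.4 kcal/mol; among those counted, this step lies inside that span. Given a further step of the class, its reaction energy at B3LYP-D3(BJ)/def2-SVP plus 9.5 kcal/mol stands for the one at B3LYP-D3(BJ)/def2-TZVP, give or take 1.9 kcal/mol (how far the span above reaches from its median); what the margin covers is the shift's spread among the counted steps, not the error of either level. This step by the rule: -60.7 kcal/mol plus 9.5 kcal/mol comes to -51.2 kcal/mol; the value computed at B3LYP-D3(BJ)/def2-TZVP is -51.0 kcal/mol; 0.2 kcal/mol apart, inside the margin.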